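`C[C:9](=[CH2:2])[CH-:8][N+:1](c1ccc(C#N)cc1)=[CH2:4]>>C[C:9]1=[CH:8][N:1](c2ccc(C#N)cc2)[CH2:4][CH2:2]1`

`C[C:9](=[CH2:2])[CH-:8][N+:1](c1cccc(Cl)c1)=[CH2:4]>>C[C:9]1=[CH:8][N:1](c2cccc(Cl)c2)[CH2:4][CH2:2]1`

Taken from left to right as drawn, the one reaction is a 1,5-electrocyclisation of a C-vinyl azomethine ylide and so is the other.

The single change between the 4-cyanophenyl member and the 3-chlorophenyl member is the group on N1: a 4-cyanophenyl group in the one, a 3-chlorophenyl group in the other. That group is bonded directly to N1 on both sides of each reaction. N1 is one of the atoms whose bonds change, so the aryl ring stands on such an atom, while the cyano group and the chlorine atom lie further off, para and meta respectively to the ring carbon attached to N1.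

The left-hand side of each reaction is an open chain bearing two formal charges. N1 carries the positive charge and is doubly bonded to the methylene carbon C4. Its neighbour C8 carries the negative charge and is joined to C9, which is doubly bonded to the methylene carbon C2. The right-hand side is a neutral five-membered ring. Its atoms, in ring order, are N1, C4, C2, C9 and C8. The new bond is C4-C2, which closes the ring. N1-C4 drops to a single bond, C9-C2 drops to a single bond, and C8-C9 rises to a double bond. The formal charges on N1 and C8 are gone.

Reaction energies are ranked with their signs, the more negative being the lower, and not ranked at 1.0 kcal/mol or less apart; one definition serves both members: right-hand side less left-hand side, taken between the reactant and the product, each at its lowest located minimum; reactants and products keep their gas-phase structures, and the solvent model is applied to these in a single-point calculation; the level B3LYP-D3(BJ)/def2-SVP and electronic energy are common to the four reaction energies.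

In the gas phase the 4-cyanophenyl member shows a reaction energy of -49.7 kcal/mol, the 3-chlorophenyl member one of -46.9 kcal/mol: the 4-cyanophenyl member is lower in reaction energy by 2.8 kcal/mol.

In a conductor-like polarizable continuum model of acetonitrile, -50.7 kcal/mol is computed as the reaction energy of the 4-cyanophenyl member, -46.9 kcal/mol as that of the 3-chlorophenyl member; the difference comes to 3.8 kcal/mol, and the lower value belongs to the 4-cyanophenyl member.

Run the 3-chlorophenyl member's reaction forwards and the 4-cyanophenyl member's backwards, on paper: the energy of that exchange is the 3-chlorophenyl member's reaction energy less the 4-cyanophenyl member's.

As the medium changes, the 4-cyanophenyl member's reaction energy shifts by -1.0 kcal/mol, the 3-chlorophenyl member's by 0.0 kcal/mol: the difference goes from +2.8 kcal/mol to +3.8 kcal/mol, a change of 1.0 kcal/mol.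

For this class the count runs over 122 pairs, which draw on 78 reactions: by size, reaction energies shift by 1.8 kcal/mol in the median and differences change by 0.7 kcal/mol; eight in ten differences change by no more than 1.5 kcal/mol; a lower member can be named in the gas phase in 107 pairs: in the conductor-like model of acetonitrile the same member is lower in 93, the other in 1, and the call is too close in 13; this pair is part of that count.

For a pair of the class that was not counted, the difference in the gas phase is kept as the estimate in the conductor-like model of acetonitrile, with 1.5 kcal/mol either way covering eight cases out of ten; of the 107 ranked pairs the ranking survives in 93; the 0.7 kcal/mol of a difference compares with 1.8 kcal/mol for a reaction energy on its own: at least double; agreement between the two settings is counted; the accuracy of the continuum model is a separate matter.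

Carried over unchanged, this pair's difference would be off by 1.0 kcal/mol, within the 1.5 kcal/mol allowed; in the gas phase as in the conductor-like model of acetonitrile, the lower reaction energy belongs to the 4-cyanophenyl member.

How often such an estimate holds was counted on some computed cases of the class; for further cases it may hold less often.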